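Student: What happens, bond by bond, when this azimine meets this alkene?

Tutor: Let us start with the groups that sit on the reacting atoms. One molecule, `C/[N:3]=[N+:9](\C)[N-:7]C(=O)C(F)(F)F`, is a chain of three nitrogens: N3, N9 and N7. N3 carries a methyl group and is drawn with a double bond to N9. N9, the middle atom, carries another methyl group and the formal positive charge. N7 carries the formal negative charge and is bonded to a carbonyl carbon, and that carbon holds a trifluoromethyl group. The other molecule, `C[C:5](CC#N)=[CH2:1]`, has a double bond between C1 and C5. C1 is a bare methylene end. C5 carries a methyl group and a methylene group that leads on to a cyano group.

The step as drawn is `C/[N:3]=[N+:9](\C)[N-:7]C(=O)C(F)(F)F.C[C:5](CC#N)=[CH2:1]>>C[N:3]1[N:9](C)[N:7](C(=O)C(F)(F)F)[CH2:1][C@@:5]1(C)CC#N`.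

Now read the right-hand side atom by atom. N3 is bonded to C5 and N7 is bonded to C1, so N3-C5 forms and N7-C1 forms. N9 stays between N3 and N7 and keeps its methyl group. C5-C1 drops to a single bond, and N3-N9 drops to a single bond as well. The formal charges are gone from the drawing. The drawn product holds a ring of five atoms. C5 carries four different groups there: N3, C1, the methyl group and the chain with the cyano group. The cyano group and the carbonyl group are drawn unchanged.

The step drawn here, read from left to right, is a 1,3-dipolar cycloaddition of an azimine to an alkene.

To follow the path we need two conventions. Energies are given in electronic energy at B3LYP-D3(BJ)/def2-SVP in the gas phase, unless something else is named, and a barrier is counted from the complex of the two partners. The transition state computed for this step is the endo one. Bond orders are Wiberg bond orders in the IAO basis.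

The path has a single stage. Watch the pair N3 and C5 and the pair N7 and C1: 26% into the stretch of the path in which the bonds change, the electronic energy at B3LYP-D3(BJ)/def2-SVP in the gas phase stands at 10.6 kcal/mol above the complex of the two partners; N3-C5 is 2.53 Å long (bond order 0.12), N7-C1 is 2.37 Å long (0.13).

Where does the transition state lie? The transition state comes at 55% of the stretch of the path in which the bonds change, and judged by how far the bond changes have come, the transition state is central.

How high is the barrier? The calculation gives a barrier in electronic energy above the complex of the two partners at B3LYP-D3(BJ)/def2-SVP in the gas phase that comes to 16.3 kcal/mol. Beside it stands a barrier in electronic energy above the complex of the two partners at ωB97M-V/def2-TZVP//B3LYP-D3(BJ)/def2-SVP in the gas phase that comes to 22.2 kcal/mol.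

At the transition state, look again at N3-C5 and N7-C1: 55% into the stretch of the path in which the bonds change, the electronic energy at B3LYP-D3(BJ)/def2-SVP in the gas phase stands at 16.3 kcal/mol above the complex of the two partners; N3-C5 is 2.17 Å long (bond order 0.39), N7-C1 is 2.05 Å long (0.40).

The point at 55% of that stretch is not the path's end: its energy stands 40.5 kcal/mol above the minimum at the product end of the path. The step as a whole carries a -24.2 kcal/mol reaction energy in electronic energy between the minima at the two ends of the path at B3LYP-D3(BJ)/def2-SVP in the gas phase.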